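What barrier stands in front of `CSc1ccc([N:4]=[N+:8]=[N-:6])cc1.C[C:7]#[CH:2]>>CSc1ccc(-[n:4]2[n:8][n:6][cH:2][c:7]2C)cc1`, and what does its transition state look like?

Start with what a forecaster would think on seeing these structures: the two new bonds should form in one transition state. Let us read the drawing together before going on. The azide chain runs N4, N8, N6, and N4 is bonded to the aryl ring. That ring also carries a methyl group through sulfur, opposite the azide. On the other molecule, C7 carries the methyl group and C2 carries the hydrogen. N4-C7 and N6-C2 are the two bonds that form. In the product the three nitrogens and the two alkyne carbons make up a five-membered ring, and the aryl group and the methyl group stand on neighbouring ring atoms.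

The step drawn here, read from left to right, is a 1,3-dipolar cycloaddition of an azide to an alkyne.

Partner A is `CSc1ccc([N:4]=[N+:8]=[N-:6])cc1`, which bears N4, N6 and N8, and partner B is `[CH:2]#[C:7]C`, which bears C2 and C7.

Now follow the forecaster's reasoning a little further. The forecaster reasoned that the step should be slow. It judged the alkyne neither strongly electron-poor nor strongly electron-rich, and it judged the azide no strong dipole. It reasoned that the barrier would come from the cost of bending the azide and pulling the alkyne out of linearity before much bonding is recovered. The forecaster thought the sulfur group on the ring would have small leverage on the barrier. A figure for the barrier was guessed from these costs.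

Next came the shape of the transition state. The forecaster expected the two new bonds to differ there. It mistook N6 for the more nucleophilic end of the dipole, which in an azide is the substituted nitrogen, N4, and it reasoned that C2 would be the more accessible alkyne carbon. It expected N6-C2 to be the more advanced bond and N4-C7 to trail. The forecaster reasoned that a strongly exothermic step should put the transition state well before the product in bond formation. It also expected substantial deformation of both fragments. The forecaster concluded that the transition state would be central.

Keep those expectations in mind, and let us open the calculation. One convention comes along for everything below: unless something else is named, an energy here is an electronic energy with zero-point energy at ωB97M-V/def2-TZVP on geometries from B3LYP-D3(BJ)/def2-SVP in the gas phase and a barrier is counted from the separated molecules.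

As to the course of the step, the path has a single stage.

Take the cost of bringing the two molecules into the shape they have at the saddle point. The 19.6 kcal/mol of electronic energy to distort partner A, the 8.2 kcal/mol of electronic energy to distort partner B and the electronic interaction energy of -13.4 kcal/mol between them add up to the barrier of 14.4 kcal/mol in electronic energy above the separated molecules at B3LYP-D3(BJ)/def2-SVP in the gas phase. Comparing the two partners, the electronic distortion energy of partner B at B3LYP-D3(BJ)/def2-SVP in the gas phase, 8.2 kcal/mol, is smaller than that of partner A, 19.6 kcal/mol.

The frontier orbitals offer a second view of the same encounter. Between the two possible pairings, the gap from the HOMO of partner A to the LUMO of partner B at B3LYP-D3(BJ)/def2-SVP, 6.9 eV, is larger than the gap from the HOMO of partner B to the LUMO of partner A at B3LYP-D3(BJ)/def2-SVP, 6.3 eV.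

The model can also place the molecules in a surrounding medium, and here are two cases. At B3LYP-D3(BJ)/def2-SVP, in electronic energy, a conductor-like polarizable continuum model of acetonitrile in place of the gas phase raises the barrier, counted from the separated molecules, by 1.7 kcal/mol. At B3LYP-D3(BJ)/def2-SVP, in electronic energy, the SMD (solvation model based on density) continuum model of toluene in place of the gas phase moves the barrier, counted from the separated molecules, by 0.1 kcal/mol: the two values count as about the same.

So how high is the barrier itself? Here the answer depends on the method, so let us go through the methods in turn. On the geometries optimised at B3LYP-D3(BJ)/def2-SVP, the saddle point's and those of the minima on both sides, the barrier in electronic energy with zero-point energy above the separated molecules in the gas phase comes to 15.3 kcal/mol at B3LYP-D3(BJ)/def2-SVP, 18.5 kcal/mol at B3LYP-D3(BJ)/def2-TZVP, 20.7 kcal/mol at ωB97X-D/6-311+G(d,p), 22.9 kcal/mol at ωB97X-D/def2-TZVP and 21.2 kcal/mol at ωB97M-V/def2-TZVP. The blind forecast of 26.5 kcal/mol for the barrier in electronic energy with zero-point energy above the separated molecules at ωB97M-V/def2-TZVP//B3LYP-D3(BJ)/def2-SVP in the gas phase came out 5.3 kcal/mol too high.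

The step as a whole comes to a -65.7 kcal/mol reaction energy in electronic energy with zero-point energy between the separate, relaxed molecules of the two sides at ωB97M-V/def2-TZVP//B3LYP-D3(BJ)/def2-SVP in the gas phase.

Now let us look at the saddle point, one new bond at a time. The optimised structure has an N4-C7 distance of 2.28 Å at the transition state. The forecast of 2.30 Å for N4-C7 came out 0.02 Å too long, which counts as a hit.

The second new bond comes next, and the same structure has an N6-C2 distance of 2.09 Å. The forecast of 2.15 Å for N6-C2 came out 0.06 Å too long, which counts as a hit.

For scale, the finished ring has an N4-C7 distance of 1.37 Å at the product end of the path and an N6-C2 distance of 1.36 Å.

Lengths alone leave one question open: how far have the bonds come at the saddle point? For that we need a measure of bonding, and bond orders are Wiberg bond orders in the IAO basis and charges are IAO charges, at B3LYP-D3(BJ)/def2-SVP. The new bonds show an N4-C7 bond order of 0.24 at the transition state and an N6-C2 bond order of 0.34. The bonds of the azide chain and the alkyne have their own values at that point: an N4-N8 bond order of 1.41, an N8-N6 bond order of 2.10 and a C7-C2 bond order of 2.52.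

Now set each new bond on a scale from reactants to product. N4-C7 stands at 19% of its change in bond order. N6-C2 stands at 25% of its change in bond order. The two forming bonds have made 22% of their change in bond order on average. The blind forecast that the transition state would be central does not hold: the saddle point is early.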